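Note to self: read the drawing before touching any number. Start from the step as drawn: `O=[C:3]=[CH:1]Cl.O=[N+]([O-])c1cccc([CH:7]=[O:4])c1>>O=[N+]([O-])c1cccc([C@@H:7]2[C@@H:1](Cl)[C:3](=O)[O:4]2)c1`. In the ketene, C1 carries a chlorine and one hydrogen and is double-bonded to C3, the central carbon, which also has a doubly bonded oxygen. In the aldehyde, C7 carries one hydrogen and a benzene ring and is double-bonded to O4. A nitro group stands meta to C7 on that ring. Two bonds form: C1-C7 and C3-O4. C1-C3 drops to a single bond. C7-O4 drops to a single bond as well. The product is a four-membered ring with the chlorine and the nitrophenyl group on neighbouring carbons.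

As drawn, from left to right, this step is a [2+2] cycloaddition of a ketene with a carbonyl compound to a beta-lactone.

The forecaster reasoned that O4 would attack the central carbon C3 and that C1-C7 would then close in the same polar step. It thought that the chlorine on C1 should help that contact by making C3 more electrophilic. It argued that the nitro group would make O4 a poorer nucleophile and would destabilize the positive charge building at C7. The forecaster assumed that no catalyst and no solvent would be there to stabilize such a polar transition state. It concluded that the barrier should be set by these handicaps.

For the reaction energy, the forecaster reasoned that two new sigma bonds in place of two pi bonds should pay. It thought that the four-membered ring and the lost conjugation between aryl group and carbonyl would take back part of that gain. It also judged the aldehyde pi bond to be a strong one to give up. It still expected the step to run downhill.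

Time for energies. Barriers are counted from the separated molecules; unless something else is named they are given in electronic energy, in the gas phase, at ωB97M-V/def2-TZVP//B3LYP-D3(BJ)/def2-SVP. The calculation gives a 17.0 kcal/mol barrier in electronic energy above the separated molecules at ωB97M-V/def2-TZVP//B3LYP-D3(BJ)/def2-SVP in the gas phase. On the climb: the blind forecast of 33.0 kcal/mol for the barrier in electronic energy above the separated molecules at ωB97M-V/def2-TZVP//B3LYP-D3(BJ)/def2-SVP in the gas phase came out 16.0 kcal/mol too high.

What do other levels make of the same saddle point? Keeping the structures of the saddle point and of the minima on both sides as B3LYP-D3(BJ)/def2-SVP gave them, the barrier in electronic energy above the separated molecules in the gas phase is 10.4 kcal/mol at B3LYP-D3(BJ)/def2-SVP, 9.7 kcal/mol at B3LYP-D3(BJ)/6-31G(d), 15.1 kcal/mol at M06-2X/6-31G(d), 17.2 kcal/mol at M06-2X/def2-TZVP and 17.0 kcal/mol at ωB97M-V/def2-TZVP.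

Shifts next, all against the level that made the geometries. In electronic energy in the gas phase, the change from B3LYP-D3(BJ)/def2-SVP to B3LYP-D3(BJ)/6-31G(d)//B3LYP-D3(BJ)/def2-SVP moves the barrier, counted from the separated molecules, by 0.8 kcal/mol, which counts as about the same. Then the second swap: in electronic energy in the gas phase, the change from B3LYP-D3(BJ)/def2-SVP to M06-2X/6-31G(d)//B3LYP-D3(BJ)/def2-SVP raises the barrier, counted from the separated molecules, by 4.6 kcal/mol. And the third: in electronic energy in the gas phase, the change from B3LYP-D3(BJ)/def2-SVP to M06-2X/def2-TZVP//B3LYP-D3(BJ)/def2-SVP raises the barrier, counted from the separated molecules, by 6.8 kcal/mol.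

Last question: where does the step lead? The path shows a reaction energy of -29.6 kcal/mol in electronic energy between the minima at the two ends of the path at ωB97M-V/def2-TZVP//B3LYP-D3(BJ)/def2-SVP in the gas phase. The step has a reaction energy of -26.1 kcal/mol in electronic energy between the minima at the two ends of the path at B3LYP-D3(BJ)/def2-SVP in the gas phase. The calculation finds a reaction energy of -34.6 kcal/mol in electronic energy between the separate, relaxed molecules of the two sides at ωB97M-V/def2-TZVP//B3LYP-D3(BJ)/def2-SVP in the gas phase. The blind forecast of -19.0 kcal/mol for the reaction energy in electronic energy between the separate, relaxed molecules of the two sides at ωB97M-V/def2-TZVP//B3LYP-D3(BJ)/def2-SVP in the gas phase came out 15.6 kcal/mol too high.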